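What has to happen for these two molecules to become one ring, and how high is the climb?

Read the drawn step, `O=C(C(F)(F)F)[C:2](C(=O)C(F)(F)F)=[S+:4][O-:1].C[C:9]#[C:8]Br>>C[C:9]1=[C:8](Br)[C:2](C(=O)C(F)(F)F)(C(=O)C(F)(F)F)[S:4][O:1]1`: two bonds have to form, C2-C8 and O1-C9. The step drawn here, read from left to right, is a 1,3-dipolar cycloaddition of a sulfine (a thiocarbonyl oxide) to an alkyne. Partner A is `O=C([C:2](=[S+:4][O-:1])C(=O)C(F)(F)F)C(F)(F)F`, which bears O1, C2 and S4, and partner B is `C[C:9]#[C:8]Br`, which bears C8 and C9.

Now the neighbours of the reacting atoms. C2 carries two carbonyl groups, each capped by a trifluoromethyl group, C8 carries bromine and C9 a methyl group. In the same step, C2-S4 drops to a single bond and the triple bond C8-C9 drops to a double bond. The product is a ring of five atoms, O1, S4, C2, C8 and C9.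

That leaves open questions. How far apart are the reacting atoms at the transition state? Which of the new bonds has come further there? Which partner gives electrons?

At the saddle point the calculation finds lengths of 2.34 Å for C2-C8 and 2.05 Å for O1-C9 at the transition state. The finished ring has C2-C8 measuring 1.51 Å at the product end of the path and O1-C9 measuring 1.36 Å. To say how far each bond has come, note that the charges are IAO charges and the bond orders are of Wiberg's kind, in the IAO basis. C2-C8 stands at 27% of its change in bond order at the transition state, and O1-C9 stands at 31% of its change in bond order. O1-C9 and C2-C8 are about equally far along at the transition state, with a synchronicity of 0.93 at the transition state. The old multiple bonds show a C2-S4 bond order of 1.24 at the transition state and a C8-C9 bond order of 2.32.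

Where on the path does this lie? The transition state is early, and the path has a single stage.

Now the electrons. Partner B has given up 0.16 e of charge at the transition state, and partner A has taken up 0.16 e of charge at the transition state. The level is B3LYP-D3(BJ)/def2-SVP in the gas phase, the energies are given in electronic energy and a barrier is counted from the separated molecules, unless something else is named. On the orbital side, the gap from the HOMO of partner A to the LUMO of partner B, 8.9 eV, is larger than the gap from the HOMO of partner B to the LUMO of partner A, 2.2 eV.

How high is the climb? The calculation gives a 9.3 kcal/mol barrier at B3LYP-D3(BJ)/def2-SVP in the gas phase, in electronic energy, above the separated molecules. Where does the step end? It ends at a reaction energy of -70.0 kcal/mol at B3LYP-D3(BJ)/def2-SVP in the gas phase, in electronic energy, between the separate, relaxed molecules of the two sides. A basis as small as def2-SVP describes oxidised sulfur poorly. B3LYP-D3(BJ)/def2-SVP puts this step's barrier too low: on the same geometries ωB97M-V/def2-TZVP gives 21.1 kcal/mol. For steps much like this one ωB97M-V/def2-TZVP puts the reaction energy about 8 kcal/mol higher than B3LYP-D3(BJ)/def2-SVP does, which would make it about -62 kcal/mol for this step.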